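Student: In `CC(=O)N(C)[C:8]1=[CH:6][C@@H:2](C)[O:3]1>>CC(=O)N(C)[C:8](/[CH:6]=[CH:2]/C)=[O:3]`, how far has the O3-C2 bond stretched by the time the transition state is reached?

Tutor: Let us read the structures before we touch any number. The reactant holds a four-membered ring of one oxygen and three carbons. Within it, O3 is bonded to C2 and to C8, and C8 is double-bonded to C6. C2 carries a methyl group and a hydrogen, C6 carries a hydrogen, and C8 carries the nitrogen, which bears a methyl group and an acetyl group. In the product the ring is gone. O3-C2 breaks, O3-C8 rises to a double bond, C6-C2 rises to a double bond, and C8-C6 drops to a single bond.

The step drawn here, read from left to right, is a four-electron ring opening of a 2H-oxete.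

Four bonds are involved, and that gives us a list of questions. How long is O3-C2 at the transition state? How far have the other three bonds moved? Does O3 take up charge as it lets go of C2? How high is the climb, and where does the step end?

Take your question about the length. The optimised structures have O3-C2 at 1.49 Å at the reactant end of the path and O3-C2 at 1.95 Å at the transition state.

Now the other bonds. By bond order is meant the Wiberg bond order in the IAO basis, by charge the IAO charge, at B3LYP-D3(BJ)/def2-SVP. Around the oxygen we find a bond order of 0.50 for O3-C2 at the transition state and a bond order of 1.28 for O3-C8. Along the carbon chain the calculation has a bond order of 1.24 for C6-C2 and a bond order of 1.42 for C8-C6. O3-C2 stands at 46% of its change in bond order. This is a central transition state, and the path has a single stage.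

On the charge question, the oxygen carries -0.39 e on O3 at the reactant end of the path and -0.48 e on O3 at the transition state. The carbon at the other end of the breaking bond, C2, has 0.13 e on C2 at the reactant end of the path and 0.13 e on C2 at the transition state.

That leaves the energies. For the climb, what follows is free energy (low modes after Grimme, 1 M) at ωB97M-V/def2-TZVP on geometries from B3LYP-D3(BJ)/def2-SVP in the gas phase wherever nothing else is named, with each barrier counted from the reactant at its lowest located minimum. The climb comes out as a 19.1 kcal/mol barrier in free energy (low modes after Grimme, 1 M) above the reactant at its lowest located minimum at ωB97M-V/def2-TZVP//B3LYP-D3(BJ)/def2-SVP in the gas phase. The step ends with a reaction energy in free energy (low modes after Grimme, 1 M) between the separate, relaxed molecules of the two sides at ωB97M-V/def2-TZVP//B3LYP-D3(BJ)/def2-SVP in the gas phase that comes to -29.9 kcal/mol.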